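Which bonds change when the triazine ester meets cyclopropylacetylene, and where does the computed barrier of this step stand within its class? In `COC(=O)[c:7]1nc[cH:1][n:6][n:4]1.C1CC1[C:8]#[CH:3]>>COC(=O)[c:7]1nc[cH:1][cH:3][c:8]1C1CC1.[N:6]#[N:4]`, an ester group sits on C7 of the triazine, between N4 and the unlabelled ring nitrogen, and a cyclopropyl group sits on C8 of the alkyne. C1 carries one hydrogen and is bonded to N6 and to an unlabelled ring carbon. C3, the terminal carbon of the alkyne, also carries one hydrogen. As drawn, from left to right, this step is a Diels-Alder reaction of a triazine or pyridazine with an alkyne in which dinitrogen leaves in the same kinetic step. From the saddle point the path followed at this level leads down to the aromatic ring and dinitrogen and passes the bicyclic adduct's geometry without stopping at a minimum.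

The triazine is a six-membered ring with three nitrogens, and N4 and N6 are bonded to each other. C7 and C1 stand opposite each other in that ring, C7 joined to N4 and C1 joined to N6. The alkyne brings C8 and C3, joined by a triple bond. Two bonds form: C7-C8 and C1-C3. Two bonds break: C7-N4 and N6-C1. N4 and N6 leave the ring as one molecule, `[N:6]#[N:4]`, in which N4-N6 is drawn as a triple bond. C8 and C3 take their place in the new ring, and C8-C3, drawn triple in `[CH:3]#[C:8]C1CC1`, is a ring bond in `COC(=O)[c:7]1nc[cH:1][cH:3][c:8]1C1CC1`. The product ring is six-membered and holds one nitrogen, the one next to C7. The new bond C7-C8 places the ester group and the cyclopropyl group on neighbouring ring carbons.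

The zero of every barrier is the separated molecules; every structure stays as optimised in the gas phase; a solvent model changes the energy alone; every barrier here is an electronic energy at B3LYP-D3(BJ)/def2-SVP. This step's barrier stands at 15.8 kcal/mol in a conductor-like polarizable continuum model of acetonitrile and at 16.9 kcal/mol in the SMD (solvation model based on density) continuum model of acetonitrile, and the shift is +1.1 kcal/mol. Taking the 208 counted steps of the class together, a median shift of +0.9 kcal/mol is found, and a span of +0.4 kcal/mol to +1.4 kcal/mol for eight of ten; this step is one of the counted; it lies within that span. As for a further step of this class, add 0.9 kcal/mol to the value in the conductor-like model of acetonitrile, and the result estimates that step's barrier in the SMD model of acetonitrile; the margin that goes with the estimate is 0.5 kcal/mol, the farthest that the span runs from its median; such a margin leaves each model's own error aside; the margin of this class is larger than half of its median shift (0.5 kcal/mol against 0.9 kcal/mol): in eight of ten counted steps the barrier shifts the same way, by +0.4 kcal/mol at one end and +1.4 kcal/mol at the other. Worked through for this step, 15.8 kcal/mol plus 0.9 kcal/mol equals 16.7 kcal/mol; computed in the SMD model of acetonitrile, the barrier is 16.9 kcal/mol, so that 0.2 kcal/mol lies between the two, inside the margin; had nothing been added, 1.1 kcal/mol would lie between the two.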